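Every bond stays in place on both sides of this step, and every atom keeps its partners, which lets one drawing serve for start and end alike: `[N:3]1([CH2:11]CNCC1)[c:5]1[c:10](-[c:6]2[c:4]([O:9]C)ccc[cH:8]2)[cH:2]ccc1`. Look at it with me. You find two benzene rings joined by the single bond C6-C10, and a piperazine ring hanging from one of them through its nitrogen N3, with the other nitrogen of that ring carrying a hydrogen. What happens here is a biaryl-type turn through the plane. Your first job is to read the flanks of that bond. What sits there? Of the four atoms beside the axis, C8 bears a hydrogen, C4 bears a methoxy group, C2 bears a hydrogen and C5 bears a nitrogen substituent. Behind geometries and energies stands OrbMol v2, a neural network potential. The drawing leaves several questions open, and you can take them one at a time. Which atoms meet as the rings go through? At the top of the barrier C4 faces C2 and C8 faces C5. How far does the axis turn on its way there? The twist about C6-C10 reads 6° at the top of the barrier, against about 60° in the starting form and about 60° in the final form. What happens on each edge? On the edge where C4 faces C2, the closest contact at the top of the barrier is O9···H2 at 1.94 Å. At the top of the barrier, where C8 meets C5, H8···N3 is down to 2.02 Å. Does the frame around the axis give way? C6-C10 comes to 1.51 Å at the top of the barrier, against 1.49 Å in the starting form and 1.49 Å in the final form. The angle C6-C10-C5 goes from 121° in the starting form to 125° at the top of the barrier and to 121° in the final form. Does anything else move with the rings? The group joined through C5-N3 turns as well. Now you can turn to the bill. The measure is gas-phase electronic energy, from the first minimum, except where stated. You pay a 14.1 kcal/mol barrier in electronic energy, and the same passage carries a barrier of 15.3 kcal/mol in free energy at 298 K, Grimme's treatment of low modes. A single initial conformer stands behind the barrier. Where does the walk end? The end minus the start is 0.0 kcal/mol in electronic energy, too little to call one the lower. The potential approximates ωB97M-V/def2-TZVPD. In free energy at 298 K the end lies at 0.0 kcal/mol against the start. And the other way round the axis? The passage with C4 facing C5 was not computed.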